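`C[Si](C)(C)C[C:7]([C-:3](C#N)[N+:2](C)=[CH2:4])=[O:5]>>C[Si](C)(C)C[C:7]1=[C:3](C#N)[N:2](C)[CH2:4][O:5]1`

`C[N+:2](=[CH2:4])[C-:3](C#N)[CH:7]=[O:5]>>C[N:2]1[CH2:4][O:5][CH:7]=[C:3]1C#N`

Read from left to right, both reactions drawn here are of one class: each is a ring closure of an acyl azomethine ylide to a 4-oxazoline.

One change between the two structures: on C7, the (trimethylsilyl)methyl member carries a (trimethylsilyl)methyl group, a methylene linked to a silicon atom with three methyl groups, and the hydrogen member carries a plain hydrogen. Everything else in the drawings is identical. Each reactant is an open chain. N2 has a positive formal charge, a methyl group, a double bond to the methylene carbon C4 and a single bond to C3. C3 has a negative formal charge and bears a cyano group and the carbonyl carbon C7, whose double bond goes to O5. The one new bond in both members is C4-O5, which closes the chain on itself, and no bond breaks outright. N2-C4 drops to a single bond, C7-O5 drops to a single bond, and C3-C7 rises to a double bond. The changed group stands on C7: that atom is directly bonded to O5, takes on no new neighbour, and has its bonds to O5 and C3 redrawn. Each product is a neutral five-membered ring. Going round it: O5, C4, N2, C3, C7, back to O5. The cyano group stays on C3, the methyl group on N2, and the varied group on C7.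

Both kinds of energy rest on the geometries computed at B3LYP-D3(BJ)/def2-SVP, and the harmonic frequencies are computed there too; no lower barrier is named where the two lie within 1.0 kcal/mol; the zero of both barriers is the reactant at its lowest located minimum; all barriers here come from one level, B3LYP-D3(BJ)/def2-SVP, in the gas phase; the zero-point-corrected energy is the electronic energy plus the zero-point energy of the harmonic vibrations.

For the (trimethylsilyl)methyl member the barrier in electronic energy is 9.1 kcal/mol, for the hydrogen member it is 11.1 kcal/mol: the (trimethylsilyl)methyl member has the lower barrier, by 2.0 kcal/mol.

In the zero-point-corrected energy one finds a barrier of 8.9 kcal/mol for the (trimethylsilyl)methyl member and of 11.0 kcal/mol for the hydrogen member; between the two lies a gap of 2.1 kcal/mol, the (trimethylsilyl)methyl member being the lower.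

The change from electronic energy to the zero-point-corrected energy moves the (trimethylsilyl)methyl member's barrier by -0.2 kcal/mol and the hydrogen member's by -0.1 kcal/mol; with its sign, as the hydrogen member's barrier less the (trimethylsilyl)methyl member's, the gap reads +2.0 kcal/mol and then +2.1 kcal/mol: a move of 0.1 kcal/mol.

For the 30 pairs counted in this class, which 33 reactions make up, a gap moves by 0.1 kcal/mol in the median where a barrier moves by 0.2 kcal/mol (sizes alone), and by 0.1 kcal/mol or less in eight pairs of ten; the order that is called in electronic energy, in 16 pairs, stands in the zero-point-corrected energy in 16, is turned round in none and is too close to call in none; this pair is one of those counted.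

For a further pair of this class, the estimate of the gap in the zero-point-corrected energy is the gap in electronic energy, to within 0.1 kcal/mol in eight cases of ten; a single barrier is another matter: its median move, 0.2 kcal/mol, is at least twice the gap's, 0.1 kcal/mol; none of these numbers says how accurate the harmonic treatment is.

This pair's gap moves by 0.1 kcal/mol, within the allowance of 0.1 kcal/mol; the (trimethylsilyl)methyl member has the lower barrier in electronic energy and in the zero-point-corrected energy alike: the order holds.

How often such an estimate holds was counted on some computed cases of the class; for further cases it may hold less often.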